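`CCC[C@@:8]1(C)[CH2:3][C:7](=O)[O:4]1>>CCC[C:8](C)=[CH2:3].O=[C:7]=[O:4]`

`C[C@@:8]1(c2ccncc2)[CH2:3][C:7](=O)[O:4]1>>C[C:8](c1ccncc1)=[CH2:3].O=[C:7]=[O:4]`

One class holds both reactions shown: taken from left to right as drawn, either one is a loss of carbon dioxide from a beta-lactone ([2+2] cycloreversion to an alkene).

The propyl member and the 4-pyridyl member each have a single molecule with a four-membered ring on the left-hand side. That ring runs through C8, C3, C7 and O4, with a carbonyl oxygen on C7 outside the ring and a methyl group on C8. Each right-hand side holds two separate molecules: an alkene that contains C3 and C8, and carbon dioxide that contains C7 and O4. The bonds C3-C7 and C8-O4 are gone from the right-hand side. C3-C8 rises to a double bond, and O4-C7 rises to a double bond. The one group that is changed stands on C8. The propyl member has a straight chain of three carbons there, bound through its end carbon. The 4-pyridyl member has a six-membered ring with one nitrogen there, bound through the carbon opposite that nitrogen. On the left-hand side this group sits directly on C8, an atom whose bonds change, with C3 and O4 as ring neighbours of C8. On the right-hand side it sits on C8 as well, at one end of the double bond to C3.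

A difference of 1.0 kcal/mol or less is too close to call; above that, the lower reaction energy is the more negative or less positive one; right-hand side less left-hand side, taken between the separate, relaxed molecules of the two sides: that is either member's reaction energy; the reaction energies compared come from the single level B3LYP-D3(BJ)/def2-SVP, for the gas phase; the same structures, optimised at B3LYP-D3(BJ)/def2-SVP, are used for both kinds of energy, and the harmonic frequencies come from that level; each free energy is that of ideal gases at 1 atm and 298.15 K; where one molecule becomes two, vibration is traded for the free motion of a further molecule, and the entropy so gained puts the reaction energy in free energy below the electronic one.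

For the reaction energy in electronic energy the calculation returns -6.1 kcal/mol for the propyl member and -9.0 kcal/mol for the 4-pyridyl member; the 4-pyridyl member's reaction energy is the lower of the two, by 2.9 kcal/mol.

The reaction energies in free energy are -20.1 kcal/mol (the propyl member) and -22.4 kcal/mol (the 4-pyridyl member): the 4-pyridyl member is lower in reaction energy by 2.3 kcal/mol.

The 4-pyridyl member's reaction energy less the propyl member's equals the energy of an exchange on paper, in which the 4-pyridyl member's reaction runs forwards and the propyl member's backwards.

On going from electronic energy to free energy the reaction energy of the propyl member shifts by -14.0 kcal/mol, the one of the 4-pyridyl member by -13.4 kcal/mol; that takes the difference from -2.9 kcal/mol to -2.3 kcal/mol: a change of 0.6 kcal/mol.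

From 106 reactions of this class 196 pairs were formed and counted: signs aside, the median is 13.7 kcal/mol for a reaction energy's shift and 0.4 kcal/mol for a difference's change, and 0.7 kcal/mol bounds the change in eight pairs out of ten; a lower member can be named in electronic energy in 140 pairs: in free energy the same member is lower in 133, the other in none, and the call is too close in 7; this pair is part of that count.

If the pair is a new one of this class, take the difference as it stands in electronic energy and use that value in free energy: eight pairs out of ten stay within 0.7 kcal/mol; in 133 of the 140 ranked pairs the lower member stays the same; one reaction energy alone shifts by 13.7 kcal/mol in the median, at least double the 0.4 kcal/mol of a difference; the accuracy of the harmonic treatment is not what these counts test.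

For this pair the rule is off by 0.6 kcal/mol, a miss within the 0.7 kcal/mol that covers eight pairs in ten; the ranking is the same both times: the 4-pyridyl member lies lower in electronic energy and in free energy.

How often such an estimate holds was counted on some computed cases of the class; for further cases it may hold less often.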